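`Fc1ccc([C:4]#[N+:5][O-:1])cc1.CCO[C:3]#[CH:2]>>CCO[c:3]1[c:4](-c2ccc(F)cc2)[n:5][o:1][cH:2]1`

`CC[C:4]#[N+:5][O-:1].CCO[C:3]#[CH:2]>>CCO[c:3]1[c:4](CC)[n:5][o:1][cH:2]1`

The two reactions drawn here belong to one class: read from left to right, each is a 1,3-dipolar cycloaddition of a nitrile oxide to an alkyne.

What stays the same in both reactions is the alkyne: C3 and C2 are joined by a triple bond, C2 carries a hydrogen, and C3 carries an ethoxy group through its oxygen. The nitrile oxide unit is also common to both: C4 is triply bonded to N5, and N5, with a formal positive charge, is singly bonded to O1, which has a formal negative charge. In the 4-fluorophenyl member and the ethyl member alike, two bonds form and none breaks as drawn. C4-C3 joins the nitrile oxide carbon to the alkyne carbon bearing the ethoxy group, and O1-C2 joins the nitrile oxide oxygen to the alkyne carbon bearing the hydrogen. C4-N5 drops to a double bond, and C3-C2 drops to a double bond. The one group that differs stands on C4, an atom that gains a bond. In the 4-fluorophenyl member, C4 carries a benzene ring through one ring carbon, with fluorine para to that attachment. In the ethyl member, C4 carries an ethyl group through its methylene carbon. Each product is a neutral isoxazole, a ring of five atoms running O1, C2, C3, C4, N5. C2 carries the hydrogen, C3 the ethoxy group, and C4 the 4-fluorophenyl group in one product and the ethyl group in the other.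

Either member's barrier starts from the separated molecules; at 1.0 kcal/mol or less a gap counts as too close to call; the numbers compared are electronic energies in the gas phase; one set of geometries, from B3LYP-D3(BJ)/def2-SVP, serves both levels. For the 4-fluorophenyl member the barrier at B3LYP/def2-SVP is 17.5 kcal/mol, for the ethyl member it is 16.2 kcal/mol; between the two lies a gap of 1.3 kcal/mol, the ethyl member being the lower. At B3LYP-D3(BJ)/def2-SVP the barrier is 11.4 kcal/mol for the 4-fluorophenyl member and 10.4 kcal/mol for the ethyl member; at 1.0 kcal/mol apart the two are too close to call. Set against B3LYP/def2-SVP, B3LYP-D3(BJ)/def2-SVP moves the 4-fluorophenyl member's barrier by -6.1 kcal/mol and the ethyl member's by -5.8 kcal/mol; with its sign, as the ethyl member's barrier less the 4-fluorophenyl member's, the gap reads -1.3 kcal/mol and then -1.0 kcal/mol: a move of 0.3 kcal/mol. With 342 pairs of 234 reactions of this class counted, by size, the median move is 6.2 kcal/mol for a barrier and 0.4 kcal/mol for a gap, and eight gaps of ten move by 1.0 kcal/mol or less; 188 of the pairs have a gap that is called at B3LYP/def2-SVP: at B3LYP-D3(BJ)/def2-SVP the order is kept in 162 of these, turned round in none and too close to call in 26; the class's count takes in this pair too. When a further pair of the class is taken up, the estimate of the gap at B3LYP-D3(BJ)/def2-SVP is the gap at B3LYP/def2-SVP, to within 1.0 kcal/mol in eight cases of ten; a barrier by itself moves by 6.2 kcal/mol in the median, at least twice as far as a gap (0.4 kcal/mol); these numbers are on the change of level alone, not on how true either level is. The gap of this pair moves by 0.3 kcal/mol, which lies within the 1.0 kcal/mol that covers eight cases of ten; the ethyl member has the lower barrier at B3LYP/def2-SVP; at B3LYP-D3(BJ)/def2-SVP the two are too close to call.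

How often such an estimate holds was counted on some computed cases of the class; for further cases it may hold less often.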